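`CC(C)(C1CCC1)[S@H+:5][SiH2-:2]>>CC(C)(C1CCC1)[S:5][SiH3:2]`

`COc1cccc(C(C)(C)[S@@H+:5][SiH2-:2])c1>>COc1cccc(C(C)(C)[S:5][SiH3:2])c1`

As drawn, from left to right, either reaction is a shift of a hydrogen from sulfur to silicon in the Lewis adduct of a silylene with a single thiol molecule, the second half of the insertion into the S-H bond, computed in the gas phase.

The single change between the two structures is one group on the carbon attached to sulfur: the cyclobutyl member bears a cyclobutyl ring there, four carbon atoms in a saturated ring, and the 3-methoxyphenyl member bears a benzene ring with a methoxy group meta to that attachment. This carbon also holds two methyl groups and carries no hydrogen. It is bonded directly to S5, so the changed group sits on the atom next to a reacting atom; neither that carbon nor the group has a bond that forms or breaks. In each reactant, S5 has three bonds, to that carbon, to Si2 and to H5, and a formal positive charge, while Si2 has two hydrogens of its own and a formal negative charge. In both reactions the S5-H5 bond breaks and the Si2-H5 bond forms. Si2-S5 is drawn as a single bond on both sides. The products are neutral sulfides: S5 has two bonds, to the carbon and to Si2, and Si2 holds three hydrogens. The cyclobutyl member gives the sulfide that carries the cyclobutyl ring, and the 3-methoxyphenyl member gives the sulfide that carries the methoxy-bearing benzene ring.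

Gaps of 1.0 kcal/mol or less are left uncalled; the zero of both barriers is the reactant at its lowest located minimum; every barrier below is an electronic energy in the gas phase; both levels use one set of geometries, optimised at B3LYP-D3(BJ)/def2-SVP.

At B3LYP/def2-SVP the calculation gives 17.4 kcal/mol for the cyclobutyl member and 19.0 kcal/mol for the 3-methoxyphenyl member; the gap is 1.6 kcal/mol, and the lower barrier is the cyclobutyl member's.

The cyclobutyl member's barrier stands at 18.1 kcal/mol and the 3-methoxyphenyl member's at 18.2 kcal/mol at B3LYP-D3(BJ)/def2-SVP: the two lie 0.1 kcal/mol apart, too close to call.

The cyclobutyl member's barrier moves by +0.7 kcal/mol from B3LYP/def2-SVP to B3LYP-D3(BJ)/def2-SVP, the 3-methoxyphenyl member's by -0.8 kcal/mol; the gap, the 3-methoxyphenyl member's barrier less the cyclobutyl member's, goes from +1.6 kcal/mol to +0.1 kcal/mol: a move of 1.5 kcal/mol.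

Across 157 counted pairs of 136 reactions in this class, 0.8 kcal/mol is the median size of a barrier's move and 0.8 kcal/mol that of a gap's; eight of ten gaps move by 2.2 kcal/mol or less; of the 72 pairs whose gap is called at B3LYP/def2-SVP, the order at B3LYP-D3(BJ)/def2-SVP is the same in 31, the reverse in 7 and too close to call in 34; the class's count takes in this pair too.

Turning to a further pair of the class, the gap at B3LYP-D3(BJ)/def2-SVP is usually found within 2.2 kcal/mol of the gap at B3LYP/def2-SVP; a barrier by itself moves by 0.8 kcal/mol in the median, no further than a gap (0.8 kcal/mol); these numbers leave aside how near either level comes to the truth.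

This pair's own move of the gap, 1.5 kcal/mol, lies within the 2.2 kcal/mol that covers eight cases of ten; the order of the two is called at B3LYP/def2-SVP and too close to call at B3LYP-D3(BJ)/def2-SVP.

How often such an estimate holds was counted on some computed cases of the class; for further cases it may hold less often.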